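`C/[CH:7]=[CH:5]/[CH2:3][O:8]/[CH:4]=[CH:9]/c1ccccc1F`

A: Read the substituents first. C7 carries a methyl group and C9 carries an aryl ring with a fluorine on it. C3 is a methylene carbon between C5 and O8. O8 also holds C4, which is double-bonded to C9, and C5 is double-bonded to C7. The reaction as drawn is `C/[CH:7]=[CH:5]/[CH2:3][O:8]/[CH:4]=[CH:9]/c1ccccc1F>>C[C@H:7]([CH:5]=[CH2:3])[C@@H:9](c1ccccc1F)[CH:4]=[O:8]`.

B: Which bonds change?

A: C9-C7 forms and O8-C3 breaks. C4-O8 and C3-C5 each rise to a double bond, while C9-C4 and C5-C7 each drop to a single bond.

A: As drawn, from left to right, this step is a Claisen-type [3,3]-sigmatropic rearrangement of an allyl vinyl or allyl aryl ether, sulfide or amine.

B: What should one expect from the structures alone?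

A: The forecaster reasoned that both bond changes would share a single transition state and that the path would run in one stage. It expected the aryl group on C9 to favour early weakening of O8-C3. The forecaster thought the methyl group on C7 and the aryl group on C9 would delay C9-C7, so O8-C3 should be the earlier change. The transition state should lie roughly midway between reactant and product.

B: And the barrier?

A: The forecaster reasoned that a boat array would suffer eclipsing and poorer overlap than a chair. The barrier should therefore stand clearly above a typical chair value.

B: On what footing do the numbers stand?

A: Unless something else is named, barriers are counted from the minimum at the reactant end of the path and given in electronic energy, in the gas phase, at B3LYP-D3(BJ)/def2-SVP. The path computed for this step runs through the boat saddle point, though the chair is lower in energy. For the bonds, the bond orders are of Wiberg's kind, in the IAO basis.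

B: Then begin the path with C9-C7 and O8-C3.

A: At 2% of the stretch of the path in which the bonds change, the electronic energy at B3LYP-D3(BJ)/def2-SVP in the gas phase is 14.5 kcal/mol above the minimum at the reactant end of the path, with C9-C7 at 2.76 Å (bond order 0.03), O8-C3 at 1.53 Å (0.84).

B: Where does the transition state lie?

A: The transition state lies at 40% of the stretch of the path in which the bonds change. The blind forecast that the transition state would be central holds: judged by how far the bond changes have come at the transition state, 46% on average (under 40% early, over 60% late), the transition state is central; the per cent of the stretch says where it lies on the way, which is another measure.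

B: How high is that saddle point?

A: The calculation finds a barrier that comes to 34.0 kcal/mol above the minimum at the reactant end of the path, in electronic energy at ωB97M-V/def2-TZVP//B3LYP-D3(BJ)/def2-SVP in the gas phase. Beside it stands a barrier that comes to 26.9 kcal/mol above the minimum at the reactant end of the path, in electronic energy at B3LYP-D3(BJ)/def2-SVP in the gas phase. The blind forecast of 30.0 kcal/mol for the barrier in electronic energy above the minimum at the reactant end of the path at B3LYP-D3(BJ)/def2-SVP in the gas phase lies 3.1 kcal/mol over the calculated value.

B: Do the two bonds change together or one after the other?

A: The blind forecast that O8-C3 would change before C9-C7 along the path holds: along the path C9-C7 lags behind O8-C3. O8-C3 has made half of its change by 28% of the stretch of the path in which the bonds change, and C9-C7 has made half of its change by 63% of that stretch.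

B: How many stages does the path have?

A: The blind forecast that the path would run in one stage holds: the path has a single stage.

B: Look once more at C9-C7 and O8-C3, past the saddle point.

A: At 97% of the stretch of the path in which the bonds change, the electronic energy at B3LYP-D3(BJ)/def2-SVP in the gas phase is 7.1 kcal/mol above the minimum at the reactant end of the path, with C9-C7 at 1.73 Å (bond order 0.85), O8-C3 at 2.62 Å (0.01). From the point at 97% of that stretch the energy has 17.4 kcal/mol yet to fall to the minimum at the product end of the path. The whole step has a reaction energy that comes to -10.3 kcal/mol between the minima at the two ends of the path, in electronic energy at B3LYP-D3(BJ)/def2-SVP in the gas phase.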